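`Cl[C:7]1=[CH:8][CH:3]=[CH:9]C1.FC(F)C[CH:1]=[O:2]`

Chlorine sits directly on C7, one end of the diene in a five-membered ring. The other end, C9, carries a hydrogen and lies next to the ring methylene. The aldehyde carbon C1 carries a hydrogen and a methylene that leads to the difluoromethyl group, and O2 is its carbonyl oxygen. As drawn, the reaction is `Cl[C:7]1=[CH:8][CH:3]=[CH:9]C1.FC(F)C[CH:1]=[O:2]>>FC(F)C[C@H:1]1[C@@:7]2(Cl)C[C@H:9]([CH:3]=[CH:8]2)[O:2]1`. As drawn, from left to right, this step is a hetero-Diels-Alder reaction of a diene with a heterodienophile. C7-C1 and C9-O2 form. C1-O2, C7-C8 and C3-C9 each drop to a single bond, and C8-C3 rises to a double bond. On this exo path the reacting atoms form a ring of six atoms at the transition state.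

The forecaster reasoned that the ring kept the diene ready to react. It reasoned that the carbonyl would be a weaker partner than an alkene because its pi bond was strong. The difluoromethyl group was expected to help attack at C1 by pulling electron density inductively. The forecaster thought chlorine on C7 would slightly blunt the diene. It expected that chlorine to help C7 carry partial positive charge. These points should decide the height of the barrier. The forecaster expected a reaction that releases energy because a carbonyl pi bond would be traded for a carbon-carbon and a carbon-oxygen sigma bond.

How high is the climb? Here the level is ωB97M-V/def2-TZVP//B3LYP-D3(BJ)/def2-SVP in the gas phase, energies are told in electronic energy and a barrier is measured from the separated molecules, save where something else is named. The saddle point lies at a barrier of 20.1 kcal/mol above the separated molecules, in electronic energy at ωB97M-V/def2-TZVP//B3LYP-D3(BJ)/def2-SVP in the gas phase. The blind forecast of 24.0 kcal/mol for the barrier in electronic energy above the separated molecules at ωB97M-V/def2-TZVP//B3LYP-D3(BJ)/def2-SVP in the gas phase was 3.9 kcal/mol too high.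

Next on the ladder stands a barrier of 22.3 kcal/mol above the separated molecules, in electronic energy with zero-point energy at ωB97M-V/def2-TZVP//B3LYP-D3(BJ)/def2-SVP in the gas phase. Enthalpy brings a barrier of 21.4 kcal/mol above the separated molecules, in enthalpy at ωB97M-V/def2-TZVP//B3LYP-D3(BJ)/def2-SVP in the gas phase. The free energy of activation is the free-energy gap between the saddle point and the starting molecules, the quantity tied to how fast a step runs. The harmonic treatment gives a barrier of 35.7 kcal/mol above the separated molecules, in free energy (harmonic, 1 atm) at ωB97M-V/def2-TZVP//B3LYP-D3(BJ)/def2-SVP in the gas phase. Handling the low modes separately leads to a barrier of 36.3 kcal/mol above the separated molecules, in free energy (low modes after Grimme, 1 atm) at ωB97M-V/def2-TZVP//B3LYP-D3(BJ)/def2-SVP in the gas phase. A change of standard state brings a barrier of 33.8 kcal/mol above the separated molecules, in free energy (harmonic, 1 M) at ωB97M-V/def2-TZVP//B3LYP-D3(BJ)/def2-SVP in the gas phase. With the low-mode treatment, that change brings a barrier of 34.4 kcal/mol above the separated molecules, in free energy (low modes after Grimme, 1 M) at ωB97M-V/def2-TZVP//B3LYP-D3(BJ)/def2-SVP in the gas phase.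

The method can change while the structures stay put. With the saddle point and the minima on both sides kept as optimised at B3LYP-D3(BJ)/def2-SVP, the barrier in electronic energy above the separated molecules in the gas phase comes to 16.2 kcal/mol at B3LYP-D3(BJ)/def2-SVP, 13.8 kcal/mol at PBE0-D3(BJ)/def2-SVP, 16.7 kcal/mol at PBE0-D3(BJ)/def2-TZVP and 20.1 kcal/mol at ωB97M-V/def2-TZVP. Step by step, from B3LYP-D3(BJ)/def2-SVP to PBE0-D3(BJ)/def2-SVP//B3LYP-D3(BJ)/def2-SVP the barrier, counted from the separated molecules, falls by 2.4 kcal/mol; both barriers are in electronic energy in the gas phase. With the triple-zeta basis in place, from B3LYP-D3(BJ)/def2-SVP to PBE0-D3(BJ)/def2-TZVP//B3LYP-D3(BJ)/def2-SVP the barrier, counted from the separated molecules, moves by 0.5 kcal/mol: the two values count as about the same; both barriers are in electronic energy in the gas phase.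

Solvent comes last, with two continuum models for each of two solvents. The barrier, counted from the separated molecules, rises by 1.4 kcal/mol on the way from the gas phase into a conductor-like polarizable continuum model of acetonitrile, at B3LYP-D3(BJ)/def2-SVP, in electronic energy. Next, the barrier, counted from the separated molecules, rises by 2.1 kcal/mol on the way from the gas phase into the SMD (solvation model based on density) continuum model of acetonitrile, at B3LYP-D3(BJ)/def2-SVP, in electronic energy. Turning to the other solvent, the barrier, counted from the separated molecules, moves by 0.8 kcal/mol on the way from the gas phase into a conductor-like polarizable continuum model of toluene, at B3LYP-D3(BJ)/def2-SVP, in electronic energy: the two values count as about the same. With its second model, the barrier, counted from the separated molecules, rises by 1.6 kcal/mol on the way from the gas phase into the SMD (solvation model based on density) continuum model of toluene, at B3LYP-D3(BJ)/def2-SVP, in electronic energy.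

The path ends at a -4.4 kcal/mol reaction energy between the minima at the two ends of the path, in electronic energy at B3LYP-D3(BJ)/def2-SVP in the gas phase. The single-point method gives a -9.7 kcal/mol reaction energy between the minima at the two ends of the path, in electronic energy at ωB97M-V/def2-TZVP//B3LYP-D3(BJ)/def2-SVP in the gas phase. The separated species show a -14.5 kcal/mol reaction energy between the separate, relaxed molecules of the two sides, in electronic energy at ωB97M-V/def2-TZVP//B3LYP-D3(BJ)/def2-SVP in the gas phase. The blind forecast of -16.0 kcal/mol for the reaction energy in electronic energy between the separate, relaxed molecules of the two sides at ωB97M-V/def2-TZVP//B3LYP-D3(BJ)/def2-SVP in the gas phase was 1.5 kcal/mol too low, which counts as a hit.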